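In `O=[c:9]1[o:7][c:4](-c2ccc(-c3ccccc3F)o2)[n:6][s:8]1>>O=[C:9]=[O:7].Fc1ccccc1-c1ccc([C:4]#[N+:6][S-:8])o1` the bonds to be broken are C4-O7 and S8-C9, and the bonds to be built up are C4-N6 and C9-O7, both between atoms that are already joined in the reactant. As drawn, from left to right, this step is a loss of carbon dioxide from a 1,3,4-oxathiazol-2-one to a nitrile sulfide.

The reactant `O=[c:9]1[o:7][c:4](-c2ccc(-c3ccccc3F)o2)[n:6][s:8]1` is built on a five-membered heterocycle that carries an exocyclic carbonyl group. Going round this ring from the carbonyl carbon C9, one meets O7, C4, N6 and S8, and S8 closes back onto C9. C9 is therefore bonded to three heteroatoms: the carbonyl oxygen, the ring oxygen O7 and the ring sulfur S8. C4 stands between O7 and N6 and bears the one substituent on the ring, a furan joined through a carbon next to the furan oxygen. The furan's other carbon next to that oxygen carries a phenyl ring, and this phenyl ring has a fluorine on the carbon adjacent to its bond to the furan. N6 and S8 bear no substituent; each is bonded to its two ring neighbours and to nothing else.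

All the listed changes lie within the ring, and the step runs from one molecule to two. With C4-O7 and S8-C9 cut, the ring falls into two fragments. One holds C9, O7 and the carbonyl oxygen, and it is carbon dioxide, `O=[C:9]=[O:7]`: C9-O7 rises to a double bond, and C9 ends as the centre of a linear chain of three atoms with an oxygen on either side. The other fragment holds C4, N6 and S8 and is the nitrile sulfide `Fc1ccccc1-c1ccc([C:4]#[N+:6][S-:8])o1`. Here C4-N6 is drawn as a triple bond, N6 stays bonded to S8, N6 carries a formal positive charge and S8 a formal negative charge. The furan stays on C4, and the fluorine-bearing phenyl ring stays on the furan, so the whole substituent passes unchanged into this product as drawn.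

Energies are electronic, at B3LYP-D3(BJ)/def2-SVP in the gas phase, counted from the minimum at the reactant end of the path; how far a bond has come means the share made of its change in Wiberg bond order between the path's two ends. This step's barrier is 35.1 kcal/mol and its reaction energy +7.7 kcal/mol. At the saddle point C4-O7 measures 2.03 Å (bond order 0.28) and S8-C9 measures 2.21 Å (bond order 0.51). The 144 steps of its class, computed alike, have a median of 62% for how far the two breaking bonds have come at the saddle point, and eight of ten lie between 61% and 62%; here it is 62% on the mean: this step lies at the upper edge of that span, within a point of its end. Up to a reaction energy of +8.4 kcal/mol, their median, these steps make up the less uphill half, with saddle points at a median of 62%; the other half at 62%: within a point of each other: in this class the two halves do not part; this step is of the less uphill half. Beside two other classes computed alike, from the most downhill on, each with its median reaction energy and the median of how far the bonds have come at its saddle points: a loss of carbon dioxide from a dioxazolone to an isocyanate (the Lossen type), 206 steps: -46.1 kcal/mol, 45%; a [2+2] cycloaddition of two ketenes to a cyclobutane-1,3-dione, 68 steps: -27.8 kcal/mol, 39%; this step's class, 144 steps: +8.4 kcal/mol, 62%. Of every 100 steps of this step's class 100 have the bond in C4-O7's place further along at the saddle point, 0 the one in S8-C9's place, and in 0 the two are level or no call can be made; in this step C4-O7 is the further along. Eight of ten or more of the steps of this step's class keep within one point of its median; allow for as much on a next step of the class. With the geometries unchanged, a better level, ωB97M-V/def2-TZVP, gives this step a barrier of 43.4 kcal/mol and a reaction energy of +17.9 kcal/mol. At ωB97M-V/def2-TZVP the median reaction energy for this step's class would be about +17 kcal/mol in place of +8.4 kcal/mol.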